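What are the barrier and the reaction energy of the fragmentation `C#CC[C:7](=C)[CH:1](C)[OH:3]>>[H]/[O+:3]=[C-:1]/C.C#CC[CH:7]=C`, in which an allylic alcohol gives two molecules? Both energies are wanted in the following convention. The RGD1 data set reports no path followed from this saddle point at a DFT level; it assigned the saddle point to this reaction with a trained classifier. The saddle point and the energies are the set's: electronic energies at B3LYP-D3/TZVP in the gas phase, each side as the set optimised it, each molecule on its own. Ours, at B3LYP-D3(BJ)/def2-SVP on the set's geometries, are the bond orders (Wiberg, IAO basis) and the IAO charges.

The solution begins with the drawn structures. In the reactant `C#CC[C:7](=C)[CH:1](C)[OH:3]`, C1 bears a methyl group, the hydroxyl oxygen O3, the hydrogen H1 and the vinylic carbon C7. C7 in turn bears a terminal methylene group and the propargyl chain. On the product side, `C#CC[CH:7]=C` holds the former H1 on C7, and `[H]/[O+:3]=[C-:1]/C` keeps C1 with its methyl group and O3 alone. Two bonds break, C1-C7 and C1-H1, and one bond forms, C7-H1. The alkyne, the methylene group and the hydroxyl hydrogen stay where they are drawn.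

What kind of transition state does this require? H1 is exchanged between two carbons that are bonded to each other in the reactant, so the reacting atoms C1, H1 and C7 form a ring of three atoms. Where does H1 stand between its two carbons, and how wide is the carbon-carbon gap? The optimised saddle point has C7-H1 at 1.44 Å and C1-H1 at 1.21 Å and C1-C7 at 2.32 Å at the transition state. Which of the two breaking bonds has kept the greater bond order? Here the bond order of C1-C7 at the transition state, 0.49, is smaller than that of C1-H1, 0.63. How far has each of the three bonds changed? For the carbon-carbon bond, C1-C7 has made 50% of its change in bond order at the transition state; for the two bonds to hydrogen, C1-H1 has made 32% of its change in bond order, and C7-H1 has made 32% of its change in bond order. What does O3 do while C1 gives up two partners? The calculation finds a bond order of 1.20 for C1-O3. Where does the saddle point stand overall? By these shares, the transition state is early.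

How high is the barrier? The computed energies give a barrier above the reactant that comes to 80.5 kcal/mol. What do the two products cost? The result is a 62.8 kcal/mol reaction energy. What remains for the way back? The calculation leaves a reverse barrier of 17.7 kcal/mol above the separate products.

Answer: a barrier of 80.5 kcal/mol above the reactant at B3LYP-D3/TZVP; a reaction energy of 62.8 kcal/mol at B3LYP-D3/TZVP.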